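Start with what the drawing shows. The reactant `C=[C:3]1O[C:1](O)=[C:6](N)[N:7]1C` is a ring of five atoms. C3 carries a methylene group outside the ring and is bonded to the ring oxygen and to N7. N7 bears a methyl group. C6 carries an amino group and is drawn with a double bond to C1. C1 carries a hydroxyl group and is bonded to the same ring oxygen as C3.

The product `C=[C:3]1O[C@:1]1(O)/[C:6](N)=[N:7]/C` is a ring of three atoms made of C1, C3 and that oxygen. The methylene group is still on C3 and the hydroxyl group is still on C1. Hanging from C1 is a chain in which C6 keeps its amino group and N7 keeps its methyl group.

Comparing the two drawings gives the bonds that change. C1-C3 forms, across the oxygen that already links these two carbons. N7-C3 breaks, which opens the ring of five. C1-C6 drops to a single bond. N7-C6 rises to a double bond. The four reacting atoms C1, C3, N7 and C6 make up a ring of four atoms at the transition state.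

That leaves several questions for the calculation. Where do the atoms stand at the start of the stretch in which the bonds change, and what is the energy there? Where along that stretch does the transition state lie? How high is the barrier? Where does each of the two bonds at C3 reach the midpoint of its change? Does the path pass through anything on the way?

Two conventions are needed before any values appear. On energies, unless something else is named, an energy here is an electronic energy at B3LYP-D3(BJ)/def2-SVP in the gas phase, and a barrier is counted from the minimum at the reactant end of the path. On the electronic bookkeeping, the charges are IAO charges and the bond orders are of Wiberg's kind, in the IAO basis.

The thing to look at near the start is the gap between the two carbons that share the oxygen, next to the bond from C3 to nitrogen: at 2% of the stretch of the path in which the bonds change the electronic energy at B3LYP-D3(BJ)/def2-SVP in the gas phase is 26.6 kcal/mol above the minimum at the reactant end of the path, with C1-C3 at 2.13 Å (bond order 0.01), N7-C3 at 1.48 Å (1.01).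

As for the overall course, the path runs in one stage.

Next comes the top of the profile. In the calculation, the transition state comes at 56% of the stretch of the path in which the bonds change. Judged by how far the bond changes have come, the transition state is central.

The two bonds at C3 can each be located by their own midpoint. N7-C3 reaches half of its change at 47% of the stretch of the path in which the bonds change. C1-C3 reaches half of its change at 57% of that stretch.

Now the height. The path itself has a barrier in electronic energy above the minimum at the reactant end of the path at B3LYP-D3(BJ)/def2-SVP in the gas phase that comes to 72.2 kcal/mol. A single-point energy on the same geometries yields a barrier in electronic energy above the minimum at the reactant end of the path at ωB97M-V/def2-TZVP//B3LYP-D3(BJ)/def2-SVP in the gas phase that comes to 71.8 kcal/mol.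

What remains is the product end, where the same two distances at C3 are again worth reading, now in the three-membered ring and the open chain: at 97% of the stretch of the path in which the bonds change the electronic energy at B3LYP-D3(BJ)/def2-SVP in the gas phase is 47.8 kcal/mol above the minimum at the reactant end of the path, with C1-C3 at 1.52 Å (bond order 0.90), N7-C3 at 2.31 Å (0.06).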